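Notes to self on `CC(C)[C@H]1C[C@H:4]1[OH:5]>>CC(C)[C@H]1C[C:4]1=[O:5].[H][H]`. Start from the drawing. The reactant `CC(C)[C@H]1C[C@H:4]1[OH:5]` is a three-membered carbon ring. One ring carbon carries an isopropyl group, the next is a plain methylene, and C4 carries the hydroxyl group (O5 with H5 on it) plus its own hydrogen, H4. The two hydrogens that leave therefore sit on neighbouring atoms, one on carbon and one on oxygen.

What has to happen: C4-H4 breaks, O5-H5 breaks, and H4-H5 forms as the new bond of the hydrogen molecule `[H][H]`. C4-O5 rises to a double bond, which leaves the ketone `CC(C)[C@H]1C[C:4]1=[O:5]` with the carbonyl carbon still inside the small ring. At the saddle point the reacting atoms C4, H4, H5 and O5 form a ring of four atoms.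

The saddle point and the minima on both sides were optimised at B3LYP-D3(BJ)/def2-SVP; every other level here is a single point on those geometries. Open questions: how high is the barrier at the geometry's own level, what does the dispersion term contribute, and what does each other level say?

Convention for everything below: barriers are counted from the minimum at the reactant end of the path; unless something else is named they are given in electronic energy, in the gas phase, at B3LYP-D3(BJ)/def2-SVP.

For the climb at the geometry's own level the calculation finds a 93.5 kcal/mol barrier in electronic energy above the minimum at the reactant end of the path at B3LYP-D3(BJ)/def2-SVP in the gas phase. The products end comes with a reaction energy in electronic energy between the minima at the two ends of the path at B3LYP-D3(BJ)/def2-SVP in the gas phase that comes to 31.5 kcal/mol.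

Next, the level without the dispersion term. Here I get a 93.7 kcal/mol barrier in electronic energy above the minimum at the reactant end of the path at B3LYP/def2-SVP//B3LYP-D3(BJ)/def2-SVP in the gas phase, along with a reaction energy in electronic energy between the minima at the two ends of the path at B3LYP/def2-SVP//B3LYP-D3(BJ)/def2-SVP in the gas phase that comes to 30.7 kcal/mol. On the correction itself: at B3LYP-D3(BJ)/def2-SVP, in electronic energy, the D3(BJ) dispersion term moves the barrier, counted from the minimum at the reactant end of the path, by 0.2 kcal/mol, which counts as about the same.

Then the remaining level, with its other basis set. The single points yield a 95.9 kcal/mol barrier in electronic energy above the minimum at the reactant end of the path at ωB97M-V/def2-TZVP//B3LYP-D3(BJ)/def2-SVP in the gas phase. For the ends of the path there is a reaction energy in electronic energy between the minima at the two ends of the path at ωB97M-V/def2-TZVP//B3LYP-D3(BJ)/def2-SVP in the gas phase that comes to 34.2 kcal/mol. As for the shift, set against B3LYP-D3(BJ)/def2-SVP, ωB97M-V/def2-TZVP//B3LYP-D3(BJ)/def2-SVP raises the barrier, counted from the minimum at the reactant end of the path, by 2.4 kcal/mol, both in electronic energy in the gas phase.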